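The bonds to be made and changed in this step are named by the atom labels of the reaction `C[N-:9][N+:8]#[C:2]C(F)(F)F.CC(=O)[C:7](C)=[CH2:5]>>CC(=O)[C@:7]1(C)[N:9](C)[N:8]=[C:2](C(F)(F)F)[CH2:5]1`. As drawn, from left to right, this step is a 1,3-dipolar cycloaddition of a nitrile imine to an alkene. C2-C5 and N9-C7 must form. C2-N8 drops from a triple to a double bond, and C5-C7 drops to a single bond. In the nitrile imine, the three atoms C2, N8 and N9 form an unbranched chain. C2 carries the trifluoromethyl group, N8 carries the formal positive charge and no substituent, and N9 carries the formal negative charge and a methyl group. In the alkene, the double bond joins C5 and C7. C5 is a methylene end with two hydrogens, while C7 carries a methyl group and an acetyl group, so all the substituents stand on one alkene carbon. The carbonyl group of the acetyl substituent takes no part in the bond changes as drawn. The labels fix the pairing: the carbon end of the nitrile imine meets the methylene end of the alkene, and the methylated nitrogen meets the carbon with the two substituents. At the saddle point the reacting atoms form a ring of five atoms, and the acetyl carbonyl group is s-trans to the reacting C5-C7 double bond. The product has a new five-membered ring containing C7, N9, N8, C2 and C5, and it carries no formal charges. C2 now bears the trifluoromethyl group, C5 two hydrogens, N9 its methyl group, and C7 the methyl and acetyl groups as a quaternary stereocentre. On geometries from B3LYP-D3(BJ)/def2-SVP throughout: electronic energies in the gas phase, with barriers from the complex of the two partners. Counted from the separated molecules this step's barrier at B3LYP-D3(BJ)/def2-SVP is negative, -3.3 kcal/mol: the two first bind to a complex 8.2 kcal/mol below them, and the saddle point still lies below where they started; so the barriers here count from that complex. One caution: in a basis of this size each partner borrows the other's basis functions once the two are close, which lowers the complex and the transition state by a few kcal/mol against the separated molecules (basis-set superposition). This step's barrier is 4.9 kcal/mol at B3LYP-D3(BJ)/def2-SVP and 8.2 kcal/mol at ωB97M-V/def2-TZVP: it moves by +3.3 kcal/mol. Of its class 285 steps are computed alike: for them that move has a median of +1.8 kcal/mol, and eight of ten lie between +0.5 kcal/mol and +3.1 kcal/mol: this step lies over the upper end of that span. For a next step of this class computed alike: add the class's median to the barrier at B3LYP-D3(BJ)/def2-SVP and allow for 1.3 kcal/mol: in eight of ten or more of these steps the sum lay that near the barrier at ωB97M-V/def2-TZVP. This step's own sum, 6.7 kcal/mol, misses its barrier at ωB97M-V/def2-TZVP by 1.5 kcal/mol: more than the allowance; taken as it is, the barrier at B3LYP-D3(BJ)/def2-SVP misses that at ωB97M-V/def2-TZVP by 3.3 kcal/mol; this step is one of the 285 steps counted.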